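`C[c:3]1[cH:7][cH:5]c(=O)o[cH:4]1.O=[N+]([O-])c1ccc([C:8]#[CH:9])cc1>>C[C:3]1=[CH:7][C@H:5]2C(=O)O[C@@H:4]1[C:8](c1ccc([N+](=O)[O-])cc1)=[CH:9]2`

`C[c:3]1[cH:7][cH:5]c(=O)o[cH:4]1.CC(C)(C)[C:8]#[CH:9]>>CC(C)(C)[C:8]1=[CH:9][C@@H:5]2C(=O)O[C@H:4]1[C:3](C)=[CH:7]2`

Each of the two reactions drawn here, read from left to right, is a Diels-Alder reaction of a 2-pyrone with an alkyne.

In both reactions the diene partner is the same molecule, `C[c:3]1[cH:7][cH:5]c(=O)o[cH:4]1`, a pyrone that carries one methyl group. Its ring has six atoms, five carbons and one oxygen, and a carbonyl carbon stands next to that oxygen. The diene runs from C4 through C3 and C7 to C5: C4 is bonded to the ring oxygen, C3 bears the methyl group, and C5 is bonded to the carbonyl carbon. The other partner is a terminal alkyne in each case, `[CH:9]#[C:8]c1ccc([N+](=O)[O-])cc1` in the 4-nitrophenyl member and `[CH:9]#[C:8]C(C)(C)C` in the tert-butyl member; C9 bears the hydrogen and C8 bears the group. Two bonds form, C5-C9 and C4-C8, and no bond is drawn as breaking. C3-C4 drops to a single bond, C5-C7 drops to a single bond, C7-C3 rises to a double bond, and the triple bond C9-C8 becomes a double bond. The one group that is changed stands directly on C8, an atom that gains a bond: a benzene ring with a nitro group para to the alkyne in the 4-nitrophenyl member, and a carbon bearing three methyl groups in the tert-butyl member. Each product is a bridged bicyclic lactone with C4 and C5 as its bridgeheads, linked by the lactone unit, by C3 and C7, and by C8 and C9.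

The level and the medium stay the same throughout: B3LYP-D3(BJ)/def2-SVP, in the gas phase; no lower barrier is named where the two lie within 1.0 kcal/mol; for either member a barrier is the height above the separated molecules; one set of geometries, from B3LYP-D3(BJ)/def2-SVP, serves both kinds of energy, and the harmonic frequencies come from there too; a free energy here means 298.15 K and an ideal gas at 1 atm for every molecule; from two separated molecules a barrier in free energy also counts the free motion that is lost when the two move as one at the saddle point, which the electronic energy leaves out.

In electronic energy, the 4-nitrophenyl member has a barrier of 17.7 kcal/mol and the tert-butyl member one of 19.7 kcal/mol; the 4-nitrophenyl member's is the lower by 2.0 kcal/mol.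

In free energy one finds a barrier of 29.9 kcal/mol for the 4-nitrophenyl member and of 33.1 kcal/mol for the tert-butyl member; between the two lies a gap of 3.2 kcal/mol, the 4-nitrophenyl member being the lower.

The change from electronic energy to free energy moves the 4-nitrophenyl member's barrier by +12.2 kcal/mol and the tert-butyl member's by +13.4 kcal/mol; the tert-butyl member's barrier less the 4-nitrophenyl member's makes a gap of +2.0 kcal/mol before the change and of +3.2 kcal/mol after, a move of 1.2 kcal/mol.

Across 533 counted pairs of 315 reactions in this class, the median size of a barrier's move is 13.3 kcal/mol, that of a gap's move 0.6 kcal/mol; 1.9 kcal/mol or less is the move of eight gaps in ten; 344 of the pairs have a gap that is called in electronic energy: in free energy the order is kept in 265 of these, turned round in 4 and too close to call in 75; the count takes in this pair too.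

When a further pair of the class is taken up, the gap in free energy is usually found within 1.9 kcal/mol of the gap in electronic energy; the barriers themselves move at least twice as far: 13.3 kcal/mol in the median against 0.6 kcal/mol; these numbers leave aside how near the harmonic treatment comes to the truth.

Worked on this pair: a move of 1.2 kcal/mol, within the allowance of 1.9 kcal/mol; the 4-nitrophenyl member has the lower barrier in electronic energy and in free energy alike: the order holds.

How often such an estimate holds was counted on some computed cases of the class; for further cases it may hold less often.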